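`C[SiH:3](C)[O:1]/[C:2](C(F)(F)F)=[CH:5]\[C:7](c1ccco1)=[O:4]>>C[SiH:3](C)[O:4]/[C:7](c1ccco1)=[CH:5]\[C:2](C(F)(F)F)=[O:1]`

`C[SiH:3](C)[O:1]/[C:2](C(F)(F)F)=[CH:5]\[C:7](C(F)F)=[O:4]>>C[SiH:3](C)[O:4]/[C:7](C(F)F)=[CH:5]\[C:2](C(F)(F)F)=[O:1]`

The two reactions drawn here belong to one class: read from left to right, each is a 1,5-shift of a silyl group between the two oxygens of a silyl enol ether of a 1,3-dicarbonyl compound.

One group gets swapped between the two structures: C7 carries a 2-furyl group in the 2-furyl member and a difluoromethyl group in the difluoromethyl member. The rest of the drawing is identical in both. Note to self on the common frame: Si3 holds two methyl groups and a hydrogen and is bonded to O1. O1 sits on C2, which also carries a trifluoromethyl group and is double-bonded to C5. C5 has one hydrogen and is joined to C7, the carbonyl carbon bearing O4.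

For both members, O4-Si3 forms and O1-Si3 breaks. Si3 keeps its two methyl groups and its hydrogen. In the chain, C2-O1 rises to a double bond and C7-C5 rises to a double bond, while O4-C7 drops to a single bond and C5-C2 drops to a single bond.

Where the swap sits: directly on C7. That atom makes no bond to silicon and breaks none, but it is bonded to O4, the oxygen that takes up Si3. The trifluoromethyl group stays on C2 in both members.

The products are again silyl enol ethers: `C[SiH:3](C)[O:4]/[C:7](=[CH:5]\[C:2](=[O:1])C(F)(F)F)c1ccco1` from the 2-furyl member and `C[SiH:3](C)[O:4]/[C:7](=[CH:5]\[C:2](=[O:1])C(F)(F)F)C(F)F` from the difluoromethyl member, each a trifluoromethyl ketone at C2 with C7 as its silyloxy carbon.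

Two barriers that lie 1.0 kcal/mol or less apart count as too close to call; the geometries come from B3LYP-D3(BJ)/def2-SVP for both kinds of energy, the harmonic frequencies from the same level; the numbers compared are barriers at B3LYP-D3(BJ)/def2-SVP in the gas phase; a barrier means, for both members, the height above the reactant at its lowest located minimum; 298.15 K and 1 atm, ideal gas, are the conditions of the free energies.

The 2-furyl member comes to a barrier of 8.6 kcal/mol in electronic energy, the difluoromethyl member to one of 11.0 kcal/mol, a gap of 2.4 kcal/mol with the 2-furyl member as the lower.

The barriers in free energy are 9.6 kcal/mol for the 2-furyl member and 12.4 kcal/mol for the difluoromethyl member; between the two lies a gap of 2.8 kcal/mol, the 2-furyl member being the lower.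

From electronic energy to free energy the 2-furyl member's barrier moves by +1.0 kcal/mol and the difluoromethyl member's by +1.4 kcal/mol; with its sign, as the difluoromethyl member's barrier less the 2-furyl member's, the gap reads +2.4 kcal/mol and then +2.8 kcal/mol: a move of 0.4 kcal/mol.

Taking the counted pairs of the class together, 42 pairs of 51 reactions, a single barrier moves by a median of 1.2 kcal/mol, the gap of a pair by a median of 0.4 kcal/mol, signs left aside; eight of ten gaps stay within 0.6 kcal/mol; 16 of the pairs have a gap that is called in electronic energy: in free energy the order is kept in 13 of these, turned round in none and too close to call in 3; the count takes in this pair too.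

For a further pair of this class, the gap in electronic energy stands for the gap in free energy, give or take 0.6 kcal/mol in eight cases of ten; the barriers themselves move at least twice as far: 1.2 kcal/mol in the median against 0.4 kcal/mol; these numbers are on the change of the kind of energy alone, not on how true the harmonic treatment is.

Here the gap moves by 0.4 kcal/mol, which is within the allowance of 0.6 kcal/mol; and the order stands: the lower barrier is the 2-furyl member's in electronic energy and in free energy.

How often such an estimate holds was counted on some computed cases of the class; for further cases it may hold less often.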